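`Cl/[CH:2]=[CH:1]/[CH:3]=[CH2:9].Brc1ccc(C[CH:4]=[O:6])cc1`

The bonds to make are C9-C4 and C2-O6, in the step `Cl/[CH:2]=[CH:1]/[CH:3]=[CH2:9].Brc1ccc(C[CH:4]=[O:6])cc1>>Cl[C@@H:2]1[CH:1]=[CH:3][CH2:9][C@H:4](Cc2ccc(Br)cc2)[O:6]1`. C4-O6, C2-C1 and C3-C9 drop to single bonds and C3-C1 rises to a double bond, and the ring that closes holds six atoms: C2, C1, C3, C9, C4 and O6. The chlorine stays on C2 throughout.

The diene `C=C/C=C/Cl` is common to both reactions. The one change lies in the aldehyde: the 4-bromophenyl member starts from `[O:6]=[CH:4]Cc1ccc(Br)cc1` and the dimethylcarbamoyl member from `CN(C)C(=O)C[CH:4]=[O:6]`. In each, the varied group stands on the methylene carbon attached to C4, outside the ring that closes, with one atom between it and C4. Does a group placed there touch the barrier at all? And if it does, what differs along with it at the transition state?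

How high is the barrier in each member? What follows is electronic energy at ωB97M-V/def2-TZVP on geometries from B3LYP-D3(BJ)/def2-SVP in the gas phase, with each barrier counted from the separated molecules, wherever nothing else is named. In the calculation, going from the dimethylcarbamoyl member to the 4-bromophenyl member lowers the barrier in electronic energy above the separated molecules at ωB97M-V/def2-TZVP//B3LYP-D3(BJ)/def2-SVP in the gas phase by 1.7 kcal/mol, from 23.5 kcal/mol to 21.8 kcal/mol.

Turn to the bonds, beginning at C4, the carbon that carries the methylene and, with it, the varied group. How long is C9-C4 at the saddle point? In the optimised structures, C9-C4 at the transition state of the 4-bromophenyl member, 1.93 Å, is shorter than that bond at the transition state of the dimethylcarbamoyl member, 1.97 Å. What of the other new bond, C2-O6, which joins the aldehyde oxygen to the chlorine-bearing carbon of the diene? Here C2-O6 at the transition state of the dimethylcarbamoyl member, 2.10 Å, is shorter than that bond at the transition state of the 4-bromophenyl member, 2.16 Å.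

The charges are IAO charges and the bond orders are of Wiberg's kind, in the IAO basis, at B3LYP-D3(BJ)/def2-SVP. Within each member, which of the two new bonds has come further? C9-C4 is further along than C2-O6 at the transition state of the 4-bromophenyl member, and at the transition state of the dimethylcarbamoyl member, C2-O6 is less advanced than C9-C4. Where does each transition state stand on the path between the two ends? The transition state is early in both members.

Do the reacting atoms carry different charges in the two members? The four to check are C9, C2, C4 and O6. The two members are about the same in the charge on C9, the charge on C2, the charge on C4 and the charge on O6, all at the transition state.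

Where does the step end once the ring has closed? The calculation finds that the reaction energy in electronic energy between the separate, relaxed molecules of the two sides at ωB97M-V/def2-TZVP//B3LYP-D3(BJ)/def2-SVP in the gas phase for the 4-bromophenyl member, -30.0 kcal/mol, is higher than that for the dimethylcarbamoyl member, -32.8 kcal/mol.

One question remains: how does the pair of barriers look with the method that supplied the geometries? Computed that way, the barrier in electronic energy above the separated molecules at B3LYP-D3(BJ)/def2-SVP in the gas phase for the dimethylcarbamoyl member, 18.1 kcal/mol, is higher than that for the 4-bromophenyl member, 15.2 kcal/mol.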